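`CCC[C:9](CCC)=[N+:2](C)[BH3-:7]`

Two propyl chains sit on C9, and a methyl group sits on N2, in the step as drawn: `CCC[C:9](CCC)=[N+:2](C)[BH3-:7]>>CCC[CH:9](CCC)[N:2](C)[BH2:7]`. The step drawn here, read from left to right, is a hydride shift from boron to carbon in the Lewis adduct of a borane and an imine. The step starts from the Lewis adduct of the borane and the imine, and the B-N bond stays; the saddle point and the path are computed here for that adduct alone, in the gas phase. In the reactant, C9 carries no hydrogen: its bonds go to the two propyl chains and, through a double bond, to N2. N2 bears the formal positive charge and has three neighbours: C9, the methyl carbon and B7. B7 bears the formal negative charge and has four single bonds, one to N2 and three to hydrogen, and H7 is one of those three hydrogens. B7 and C9 are both bonded to N2, so H7 passes between two atoms that share a neighbour. In the step, the B7-H7 bond breaks, the H7-C9 bond forms, and C9-N2 drops to a single bond. What is new in the product `[BH2:7][N:2](C)[CH:9](CCC)CCC` is the H7-C9 bond: C9 now bears the former H7 and has four single bonds, B7 keeps two hydrogens, and neither N2 nor B7 carries a formal charge. Electronic energies in the gas phase, barriers from the reactant at its lowest located minimum; both levels on geometries from B3LYP-D3(BJ)/def2-SVP. This step's barrier is 28.6 kcal/mol at B3LYP/def2-SVP and 28.2 kcal/mol at B3LYP-D3(BJ)/def2-SVP: it moves by -0.4 kcal/mol. Computed alike, 108 steps of its class show a median move of 0.0 kcal/mol; eight of ten are found in the span from -0.5 kcal/mol to +0.6 kcal/mol: this step lies inside that span. At 0.0 kcal/mol the class's median move adds little, so the allowance matters most; on a next step computed alike the B3LYP/def2-SVP barrier and the class's median together estimate the barrier that B3LYP-D3(BJ)/def2-SVP would give, allowance 0.6 kcal/mol: among the steps counted the allowance covered eight of ten or more. Left as it stands, this step's 28.6 kcal/mol at B3LYP/def2-SVP lies 0.4 kcal/mol from its barrier at B3LYP-D3(BJ)/def2-SVP; the class's median added gives a sum of 28.6 kcal/mol, 0.4 kcal/mol away: within the allowance. This step belongs to the 108 steps counted.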